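`C[C:9]#[N+:8][O-:3].C1CC1[C:6]#[CH:5]`

Notes to self on one step, barrier first.

On the first partner a methyl group sits on C9, which is triple-bonded to N8, and N8 is bonded to O3. N8 carries a formal plus charge and O3 a formal minus charge. On the second partner a cyclopropyl ring sits on C6, which is triple-bonded to C5, and C5 carries one hydrogen. As drawn: `C[C:9]#[N+:8][O-:3].C1CC1[C:6]#[CH:5]>>C[c:9]1[n:8][o:3][c:6](C2CC2)[cH:5]1`.

As drawn, from left to right, this step is a 1,3-dipolar cycloaddition of a nitrile oxide to an alkyne.

Two bonds must form, C9-C5 and O3-C6, and they close a ring of five atoms: C9, N8, O3, C6 and C5. In the drawn product the methyl group is still on C9, the cyclopropyl ring is still on C6, and C5 keeps its hydrogen.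

What would the climb cost? The forecaster reasoned that the linear dipole and the linear alkyne would have to bend, and that this distortion cost would dominate the barrier. It judged that an alkyne would be somewhat harder to distort than an alkene. It thought the cyclopropyl group would leave the alkyne essentially unactivated. For the far end of the path, the forecaster reasoned that pi bonds would give way to sigma bonds. It also expected the directly formed aromatic ring to add to the energy released.

Now the numbers. For the energies, unless the sentence names something else, read every energy as electronic energy at ωB97M-V/def2-TZVP on geometries from B3LYP-D3(BJ)/def2-SVP in the gas phase and every barrier as measured from the separated molecules.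

The calculation gives a barrier of 15.2 kcal/mol in electronic energy above the separated molecules at ωB97M-V/def2-TZVP//B3LYP-D3(BJ)/def2-SVP in the gas phase. The blind forecast of 14.0 kcal/mol for the barrier in electronic energy above the separated molecules at ωB97M-V/def2-TZVP//B3LYP-D3(BJ)/def2-SVP in the gas phase turned out 1.2 kcal/mol too low, which counts as a hit.

So which number is the barrier? That depends on the kind of energy, so I take the kinds one at a time from the bare electronic value.

Zero-point energy comes first, and with it the saddle point shows a barrier of 15.7 kcal/mol in electronic energy with zero-point energy above the separated molecules at ωB97M-V/def2-TZVP//B3LYP-D3(BJ)/def2-SVP in the gas phase.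

The enthalpy of activation is the enthalpy of the saddle point minus that of the separated molecules, which brings zero-point and thermal energy into the count. The next entry in my notes is a barrier of 15.3 kcal/mol in enthalpy above the separated molecules at ωB97M-V/def2-TZVP//B3LYP-D3(BJ)/def2-SVP in the gas phase.

Free energy is the next stop, and the harmonic treatment yields a barrier of 25.9 kcal/mol in free energy (harmonic, 1 atm) above the separated molecules at ωB97M-V/def2-TZVP//B3LYP-D3(BJ)/def2-SVP in the gas phase. Written as a shift, going from electronic energy to free energy (harmonic, 1 atm) at B3LYP-D3(BJ)/def2-SVP in the gas phase raises the barrier, counted from the separated molecules, by 10.7 kcal/mol.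

With the low modes treated after Grimme, the saddle point shows a barrier of 26.9 kcal/mol in free energy (low modes after Grimme, 1 atm) above the separated molecules at ωB97M-V/def2-TZVP//B3LYP-D3(BJ)/def2-SVP in the gas phase.

The standard state is the last thing to change, and the harmonic entry becomes a barrier of 24.0 kcal/mol in free energy (harmonic, 1 M) above the separated molecules at ωB97M-V/def2-TZVP//B3LYP-D3(BJ)/def2-SVP in the gas phase. The Grimme entry becomes a barrier of 25.0 kcal/mol in free energy (low modes after Grimme, 1 M) above the separated molecules at ωB97M-V/def2-TZVP//B3LYP-D3(BJ)/def2-SVP in the gas phase.

Last, where the step leads.

The path shows a reaction energy that comes to -74.7 kcal/mol in electronic energy between the minima at the two ends of the path at B3LYP-D3(BJ)/def2-SVP in the gas phase.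

The same path has a reaction energy that comes to -79.4 kcal/mol in electronic energy between the minima at the two ends of the path at ωB97M-V/def2-TZVP//B3LYP-D3(BJ)/def2-SVP in the gas phase.

The separated species give a reaction energy that comes to -85.9 kcal/mol in electronic energy between the separate, relaxed molecules of the two sides at ωB97M-V/def2-TZVP//B3LYP-D3(BJ)/def2-SVP in the gas phase.

The blind forecast of -61.0 kcal/mol for the reaction energy in electronic energy between the separate, relaxed molecules of the two sides at ωB97M-V/def2-TZVP//B3LYP-D3(BJ)/def2-SVP in the gas phase turned out 24.9 kcal/mol too high.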